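`C=C[C:9]#[N+:7][O-:5].CC(C)(C)[C:6]#[CH:1]>>C=C[c:9]1[n:7][o:5][cH:1][c:6]1C(C)(C)C`

`C=C[C:9]#[N+:7][O-:5].CCO[C:6]#[CH:1]>>C=C[c:9]1[n:7][o:5][cH:1][c:6]1OCC`

As drawn, from left to right, either reaction is a 1,3-dipolar cycloaddition of a nitrile oxide to an alkyne.

The tert-butyl member and the ethoxy member share one dipole, the nitrile oxide `C=C[C:9]#[N+:7][O-:5]`: a chain of three atoms, C9, N7 and O5, with a formal positive charge on N7, a formal negative charge on O5 and a vinyl group on C9. That vinyl group stands unchanged in the products. Each partner is a terminal alkyne whose triple bond joins C1, which carries the hydrogen, to C6: `CC(C)(C)[C:6]#[CH:1]` in the tert-butyl member, `CCO[C:6]#[CH:1]` in the ethoxy member. In both reactions two bonds form, C9-C6 and O5-C1, and no bond breaks as drawn. The carbon-nitrogen triple bond of the dipole and the triple bond of the alkyne each become part of the new ring. The one group that is changed is the substituent on C6: a tert-butyl group joined through its central carbon, or an ethoxy group joined through its oxygen. It sits directly on a reacting atom, C6, the atom that gains the new bond to C9. The products are isoxazoles, five-membered rings running through C9, N7, O5, C1 and C6: `C=Cc1nocc1C(C)(C)C` and `C=Cc1nocc1OCC`.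

The energies at both levels rest on the geometries optimised at B3LYP-D3(BJ)/def2-SVP; the two barriers have the same kind of zero: the separated molecules; the barriers are given in electronic energy, in the gas phase; no lower barrier is named where the two lie within 1.0 kcal/mol.

The tert-butyl member comes to a barrier of 15.1 kcal/mol at B3LYP-D3(BJ)/def2-SVP, the ethoxy member to one of 11.4 kcal/mol; between the two lies a gap of 3.7 kcal/mol, the ethoxy member being the lower.

For the tert-butyl member the barrier at B3LYP-D3(BJ)/def2-TZVP is 18.0 kcal/mol, for the ethoxy member it is 14.6 kcal/mol; the gap is 3.4 kcal/mol, and the lower barrier is the ethoxy member's.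

With the change of level the tert-butyl member's barrier moves by +2.9 kcal/mol and the ethoxy member's by +3.2 kcal/mol: the gap (the ethoxy member's barrier less the tert-butyl member's) goes from -3.7 kcal/mol to -3.4 kcal/mol and so moves by 0.3 kcal/mol.

Over 342 counted pairs, made of 234 reactions of this class, barriers move by 2.6 kcal/mol in the median, gaps by 0.3 kcal/mol, each taken without its sign; in eight of ten pairs the gap moves by 0.8 kcal/mol at most; 180 of the pairs have a gap that is called at B3LYP-D3(BJ)/def2-SVP: at B3LYP-D3(BJ)/def2-TZVP the order is kept in 157 of these, turned round in none and too close to call in 23; this pair is among those counted.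

With a further pair of the class in view, the gap at B3LYP-D3(BJ)/def2-SVP stands for the gap at B3LYP-D3(BJ)/def2-TZVP, give or take 0.8 kcal/mol in eight cases of ten; a single barrier is another matter: its median move, 2.6 kcal/mol, is at least twice the gap's, 0.3 kcal/mol; none of these numbers says how accurate either level is.

This pair's own move of the gap, 0.3 kcal/mol, lies within the 0.8 kcal/mol that covers eight cases of ten; the ethoxy member has the lower barrier at B3LYP-D3(BJ)/def2-SVP and at B3LYP-D3(BJ)/def2-TZVP alike: the order holds.

How often such an estimate holds was counted on some computed cases of the class; for further cases it may hold less often.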